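`[Pd+:5]<-1(<-[P:4](C)(CCC[P:1]1(C)C)C)[C@@H:2]([CH2:6]c1c2SCC(=O)N(c2ccc1)Cc1ccccc1)C(=O)OC`

Start with what stays the same: the ester on C2, the aryl on C6 with its fused ring of sulfur and lactam, the benzyl on the ring nitrogen, and P1 and P4, which sit on Pd5 on both sides of the step. Here is the step: `[Pd+:5]<-1(<-[P:4](C)(CCC[P:1]1(C)C)C)[C@@H:2]([CH2:6]c1c2SCC(=O)N(c2ccc1)Cc1ccccc1)C(=O)OC>>[PdH+:5]<-1<-2(<-[CH:2](C(=O)OC)=[CH:6]1c1cccc3N(Cc4ccccc4)C(=O)CSc13)<-[P:4](C)(C)CCC[P:1]2(C)C`. The step is the loss of a beta hydrogen from a cationic palladium alkyl to the metal. In the drawing Pd5-H6 forms while C6-H6 breaks; C6 joins Pd5 as part of the bound alkene. The structures and energies were produced by OrbMol v2, which is a neural network potential. At the start Pd5 bears bis(dimethylphosphino)propane. It is not drawn, but at the start H6 and C6 are already held by Pd5, an agostic contact. The system carries a single positive charge overall, and no counterion was included. Tally for Pd5 before the step: P1, P4, C2 and that contact; after the step: P1, P4, H6 and the alkene C2-C6.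

The forecaster had the structures, the kind of step and a remark on the starting form, and no number. The forecaster took the start to be already far along the path, with H6 held to the cationic metal, C6-H6 stretched and Pd5-H6 partly formed, and reasoned that little bond breaking remained to be paid for. The electron-rich diphosphine, with its fairly wide bite, seemed to push electrons toward the hydride and help the transfer, but H6 ended up roughly opposite P4, and the forecaster saw hydride and phosphine competing across the metal, which penalised the product. The ester on C2 made the alkene electron-poor and helped back-donation, and the aryl on C6 lent its overlap with the new double bond, though its bulk and the ortho sulfur hindered flat contact with the metal. Weighing that disubstituted alkene, a weaker ligand than a simple one, against a strong metal-alkyl bond at the start, perhaps helped by the carbonyl or the aryl, the forecaster placed the hydride alkene complex slightly uphill. With such a step the saddle was taken as late, sitting just above the product, which gave a low barrier. At that saddle Pd5-H6 was pictured near a real hydride length and C6-H6 as well stretched.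

Now the calculation. OrbMol v2 was fitted to ωB97M-V/def2-TZVPD, and a small network trained at this level on like steps corrected its electronic energies. The electronic energies contain no zero-point energy, and a hydrogen moves in this step. Gas-phase electronic energy is meant, measured from the starting form. The path passes through a saddle point 5.8 kcal/mol above the start. The path was followed from one initial conformer. For the barrier the forecast stood at 5.0 kcal/mol, 0.8 kcal/mol too low. The end lies 3.7 kcal/mol above the start. The guess for end minus start, 3.0 kcal/mol, ended up 0.7 kcal/mol too low. In one direction, forward or back, the barrier is near the error of the method.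

How far has H6 travelled at the top of the path? C6-H6 is 1.18 Å before the step and 1.72 Å at the saddle point. The forecast of 1.48 Å for C6-H6 in the transition structure came out 0.24 Å too short. Pd5-H6 moves from 1.59 Å in the transition state to 1.57 Å after the step. The guess of 1.62 Å for Pd5-H6 in the transition state lay 0.03 Å too long. Pd5-C6 is 2.34 Å before the step and 2.28 Å in the transition structure. C2-C6 passes from 1.50 Å before the step to 1.41 Å in the transition structure and to 1.37 Å after the step. Pd5-C2 is 2.16 Å at the transition state, against 2.05 Å before the step and 2.28 Å after the step. Pd5-P4 measures 2.33 Å at the saddle, against 2.25 Å before the step and 2.36 Å after the step, and Pd5-P1 passes from 2.35 Å through 2.28 Å in the transition state to 2.24 Å. At the start C2 stands across Pd5 from P1, at the end the former H6 from P4; forms with the ligands rearranged were not computed. The bound alkene ends with its two groups on opposite sides of the double bond. Only this one step of the cycle was calculated.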